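`C[N:3]1[C:8](=[O:7])[C:9](=[O:4])[CH:6]=[C:5]1c1cccc(Cl)c1`

The reactant is a five-membered ring that carries two carbonyl groups side by side. N3 bears a methyl group and is bonded to the carbonyl carbon C8, whose other ring neighbour C9 is the second carbonyl carbon. C9 is bonded to C6, which bears one hydrogen and a double bond to C5, and C5 carries a chlorophenyl group and closes the ring at N3. The step as drawn is `C[N:3]1[C:8](=[O:7])[C:9](=[O:4])[CH:6]=[C:5]1c1cccc(Cl)c1>>C/[N:3]=[C:5](\c1cccc(Cl)c1)[CH:6]=[C:9]=[O:4].[C-:8]#[O+:7]`. As drawn, from left to right, this step is a loss of carbon monoxide from a pyrrole-2,3-dione to an imidoylketene. N3-C8 and C8-C9 break, and C8 departs with O7 as carbon monoxide, in which C8-O7 rises to a triple bond. The remaining atoms open to a chain in which N3-C5 rises to a double bond, C6-C5 drops to a single bond and C9-C6 rises to a double bond.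

The forecaster reasoned that two bonds would have to lengthen at once while the nitrogen lone pair and the pi system of the two carbonyl groups would reorganise. It thought the aryl group on C5 would help the developing imine only a little. The forecaster judged the barrier from these two points. The forecaster reasoned that carbon monoxide would be a very stable product, and it thought that the conjugation of imine and ketene would help pay for the two bonds lost. The forecaster expected a price in the conjugation lost around N3 and C8, and it judged the ketene a high-energy group. It concluded that the reaction would cost energy on balance.

How high does the saddle point stand? What follows is electronic energy at ωB97M-V/def2-TZVP on geometries from B3LYP-D3(BJ)/def2-SVP in the gas phase wherever nothing else is named, with each barrier counted from the reactant at its lowest located minimum. The climb comes out as a barrier of 43.1 kcal/mol in electronic energy above the reactant at its lowest located minimum at ωB97M-V/def2-TZVP//B3LYP-D3(BJ)/def2-SVP in the gas phase. The blind forecast of 35.0 kcal/mol for the barrier in electronic energy above the reactant at its lowest located minimum at ωB97M-V/def2-TZVP//B3LYP-D3(BJ)/def2-SVP in the gas phase came out 8.1 kcal/mol too low.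

The bare electronic energy is one kind of energy among several. Zero-point energy brings a barrier of 39.5 kcal/mol in electronic energy with zero-point energy above the reactant at its lowest located minimum at ωB97M-V/def2-TZVP//B3LYP-D3(BJ)/def2-SVP in the gas phase. Enthalpy comes next, with a barrier of 40.3 kcal/mol in enthalpy above the reactant at its lowest located minimum at ωB97M-V/def2-TZVP//B3LYP-D3(BJ)/def2-SVP in the gas phase. The harmonic treatment of free energy shows a barrier of 38.2 kcal/mol in free energy (harmonic, 1 atm) above the reactant at its lowest located minimum at ωB97M-V/def2-TZVP//B3LYP-D3(BJ)/def2-SVP in the gas phase. The treatment of the low modes gives a barrier of 38.6 kcal/mol in free energy (low modes after Grimme, 1 atm) above the reactant at its lowest located minimum at ωB97M-V/def2-TZVP//B3LYP-D3(BJ)/def2-SVP in the gas phase. A standard state is the reference pressure or concentration at which each gaseous or dissolved species is taken to stand when its free energy is stated. Referred to concentration, the harmonic treatment shows a barrier of 38.2 kcal/mol in free energy (harmonic, 1 M) above the reactant at its lowest located minimum at ωB97M-V/def2-TZVP//B3LYP-D3(BJ)/def2-SVP in the gas phase. The treatment of the low modes, referred in the same way, gives a barrier of 38.6 kcal/mol in free energy (low modes after Grimme, 1 M) above the reactant at its lowest located minimum at ωB97M-V/def2-TZVP//B3LYP-D3(BJ)/def2-SVP in the gas phase.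

All of these count from the reactant at its lowest located minimum. The minimum at the reactant end of the path is a starting point of its own. From that zero the calculation has a barrier of 43.0 kcal/mol in electronic energy above the minimum at the reactant end of the path at ωB97M-V/def2-TZVP//B3LYP-D3(BJ)/def2-SVP in the gas phase.

The step closes with a reaction energy of 28.5 kcal/mol in electronic energy between the minima at the two ends of the path at ωB97M-V/def2-TZVP//B3LYP-D3(BJ)/def2-SVP in the gas phase. It also carries a reaction energy of 37.6 kcal/mol in electronic energy between the minima at the two ends of the path at B3LYP-D3(BJ)/def2-SVP in the gas phase. The step further shows a reaction energy of 30.4 kcal/mol in electronic energy between the separate, relaxed molecules of the two sides at ωB97M-V/def2-TZVP//B3LYP-D3(BJ)/def2-SVP in the gas phase. The blind forecast of 8.0 kcal/mol for the reaction energy in electronic energy between the separate, relaxed molecules of the two sides at ωB97M-V/def2-TZVP//B3LYP-D3(BJ)/def2-SVP in the gas phase came out 22.4 kcal/mol too low.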